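A: What the forecaster could see: the two drawn structures, the list of bonds that change, and what was asked. What it could not see: any number of the calculation. The reactant is `C1C[N:2]([CH3:7])[C:5]1=[O:8]`, a four-membered ring in which N2 carries the methyl carbon C7 and sits next to the carbonyl carbon C5. The product is `C1C[N:2]=[C:5]1[O:8][CH3:7]`, where the methyl group stands on O8.

B: So the bookkeeping is short. C7-N2 breaks and C7-O8 forms. In the drawings N2-C5 rises to a double bond and C5-O8 drops to a single bond. The reacting atoms N2, C5, O8 and C7 make a ring of four atoms at the saddle point.

A: Yes. The forecaster pictured the methyl carbon bridging nitrogen and oxygen in that four-membered arrangement. It reasoned that the angle at the carbonyl carbon would force the methyl carbon into an awkward spot close to both heteroatoms. It thought that nothing else in the molecule would help the transfer, so the barrier should be very costly.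

B: And the geometry it pictured?

A: The forecaster judged the product to be the weaker side in energy. It reasoned that the saddle point should therefore look like the product, with the methyl carbon expected closer to oxygen than to nitrogen. It also thought that the bond to nitrogen would have to be largely gone while the bond to oxygen was still weak.

B: Then the geometry comes before any energy. What are the reference lengths of the two bonds to the methyl carbon?

A: The calculation gives C7-N2 measuring 1.43 Å in the reactant as the data set optimised it, and C7-O8 measuring 1.43 Å in the product as the data set optimised it. At the saddle point it gives C7-O8 at 2.14 Å and C7-N2 at 2.21 Å at the transition state. The vibrational analysis there gives a single imaginary frequency of 621i cm-1.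

B: Lengths alone do not say how much bonding is left. What do the bond orders mean here?

A: A word on definitions: charges are IAO charges and bond orders are Wiberg bond orders in the IAO basis, at B3LYP-D3(BJ)/def2-SVP on the data set's geometries. With that, the calculation gives C7-N2 with a bond order of 0.43 at the transition state and C7-O8 with a bond order of 0.38. The amide frame shows N2-C5 with a bond order of 1.51 and C5-O8 with a bond order of 1.43.

B: How far has each of the two methyl bonds come?

A: In shares of the change, C7-N2 stands at 58% of its change in bond order, and C7-O8 stands at 40% of its change in bond order. On the comparison of the two: C7-N2 is further along than C7-O8 at the transition state. As an average, the two forming and breaking bonds have made 49% of their change in bond order on average at the transition state.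

B: Does charge pile up anywhere?

A: The calculation gives a charge of -0.19 e on N2 in the reactant as the data set optimised it and a charge of -0.38 e on N2 at the transition state. For the methyl carbon it gives a charge of -0.29 e on C7 in the reactant as the data set optimised it and a charge of -0.23 e on C7 at the transition state.

B: Now the energies. Under what convention?

A: For everything below, what follows is electronic energy at ωB97X-D3/def2-TZVP in the gas phase wherever nothing else is named, with each barrier counted from the reactant as the data set optimised it. The energies at ωB97X-D3/def2-TZVP are those of the data set of Grambow, Pattanaik and Green; the set checked that the motion of the imaginary mode fits the bonds that change and reports no path followed down from the saddle point; bond orders, charges and any energy named at B3LYP-D3(BJ)/def2-SVP are ours, on the data set's geometries. The calculation gives an 88.2 kcal/mol barrier in electronic energy at ωB97X-D3/def2-TZVP in the gas phase (above the reactant as the data set optimised it).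

B: And the two sides against each other?

A: The calculation gives a reaction energy of 25.7 kcal/mol in electronic energy at ωB97X-D3/def2-TZVP in the gas phase (between the two sides as the data set optimised them). For the way back it gives a reverse barrier of 62.5 kcal/mol in electronic energy at ωB97X-D3/def2-TZVP in the gas phase (above the product as the data set optimised it).

B: Then the verdicts, item by item. The barrier?

A: On the height: the blind forecast of 65.0 kcal/mol for the barrier in electronic energy at ωB97X-D3/def2-TZVP in the gas phase (above the reactant as the data set optimised it) came out 23.2 kcal/mol too low.

B: The character of the saddle point?

A: On its position: the blind forecast that the transition state would be late does not hold: this is a central transition state.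

B: The forming bond?

A: On its length: the blind forecast of 1.95 Å for C7-O8 at the transition state came out 0.19 Å too short.

B: And the breaking bond?

A: On its length: the forecast of 2.10 Å for C7-N2 came out 0.11 Å too short, which counts as a hit.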